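`C[c:7]1[n:10][n:1][cH:6][n:9][n:8]1.COC(=O)[C:2]#[C:11]C(F)(F)F`

Bonds to make: C7-C11 and C6-C2, in `C[c:7]1[n:10][n:1][cH:6][n:9][n:8]1.COC(=O)[C:2]#[C:11]C(F)(F)F>>COC(=O)[C:2]1=[C:11](C(F)(F)F)[C@@:7]2(C)[N:10]=[N:1][C@@H:6]1[N:9]=[N:8]2`. The step drawn here, read from left to right, is a Diels-Alder reaction of an azine with an alkyne. No atom pair bonded on the left is parted on the right; what the drawing gives up is bond order.

The left side has two molecules. The azine is a six-membered ring of four nitrogens and two carbons; going round it, the atoms are C7, N10, N1, C6, N9, N8, with the two carbons opposite each other and the nitrogens in two adjacent pairs. C7 carries a methyl group and C6 a hydrogen. The alkyne is an open chain built around the triple bond C11-C2, with a trifluoromethyl group on C11 and a methyl ester group on C2.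

The right side has one molecule, and it is bicyclic. C7 and C6 are its bridgeheads, each now with four single bonds, and three two-atom bridges span them: N10-N1, N8-N9 and C11-C2. Each ring in it has six members. Of the old ring bonds, C7-N8, C7-N10, N1-C6 and N9-C6 each drop to a single bond, while N8-N9 and N10-N1 each rise to a double bond. C11-C2 drops to a double bond.

The class is one in which two molecules become one; the two reaction energies told here are taken between the separate, relaxed molecules of the two sides, as the product side's energy less the reactant side's; energies, geometries and harmonic frequencies alike come from B3LYP-D3(BJ)/def2-SVP, gas phase. This step's reaction energy: -46.5 kcal/mol in electronic energy, -43.4 kcal/mol with zero-point energy; the correction is +3.1 kcal/mol. The correction is a change in zero-point energy, the energy that every vibration keeps even at absolute zero: one molecule made from two has more vibrations than the two had together. For the 30,156 computed steps of whatever class in which two molecules become one, the largest with 28 non-hydrogen atoms, the middle one of the corrections is +4.5 kcal/mol; four in five stay between +3.4 kcal/mol and +5.6 kcal/mol; where no class is known, the rule by the count of molecules serves: add 4.5 kcal/mol to the electronic reaction energy and keep a margin of 1.1 kcal/mol. That margin comes from the classes counted, most of them cycloadditions, and holds less often outside them. Among 182 counted steps of this class the median correction is +3.5 kcal/mol; +3.0 kcal/mol to +3.9 kcal/mol holds four in five; this step lies inside that range. On a further step of the class the estimate of the reaction energy with zero-point energy is its electronic reaction energy plus 3.5 kcal/mol, with a margin of 0.5 kcal/mol (how far that range reaches from its median: at least four in five of the counted steps stay within that margin); the margins told here describe the correction's spread, not the reaction energy's accuracy. Here the rule by the count of molecules yields -42.0 kcal/mol and the calculation -43.4 kcal/mol: a gap of 1.4 kcal/mol, outside that rule's margin of 1.1 kcal/mol. With the class's median instead, -46.5 kcal/mol plus 3.5 kcal/mol makes -43.0 kcal/mol, 0.4 kcal/mol away from the computed -43.4 kcal/mol, inside the class's margin of 0.5 kcal/mol; here the class's rule comes nearer.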